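In `COC[C:4](=[CH2:6])[CH2:2][O:3][C:7](OC)=[S:1]>>COC[C:4]([CH2:6][S:1][C:7](OC)=[O:3])=[CH2:2]`, C7 carries a methoxy group next to O3 and S1, and C4 carries a methoxymethyl group next to C2 and C6. The step drawn here, read from left to right, is a [3,3] rearrangement of an O-allylic thiono compound to the S-allylic thiolo compound, drawn as one step. The reactant is an alkene whose double bond joins C4 to the methylene end C6. Each of C2 and C6 bears two hydrogens, and C4 bears none. O3 bridges C2 and C7, and S1 is a terminal atom, doubly bonded to C7. At the sulfur end of the array, S1-C6 forms, and S1 becomes the bridge between C6 and C7 in the product. At the oxygen end, O3-C2 breaks, and O3 becomes a terminal atom. C7-O3 rises to a double bond, and S1-C7 drops to a single bond. C2-C4 rises to a double bond, and C4-C6 drops to a single bond. In the product C2 is the methylene end of the alkene, and C6 is a methylene carbon linking C4 to S1. A solvent model enters by single points alone, on the geometries optimised in the gas phase; the barriers told here are electronic energies, all at B3LYP-D3(BJ)/def2-SVP; barriers are heights above the reactant at its lowest located minimum. The barrier of this step is 25.3 kcal/mol in the gas phase, 23.8 kcal/mol in a conductor-like polarizable continuum model of acetonitrile, a shift of -1.5 kcal/mol with the change of medium. Looking at all 367 counted steps of this class, this change of medium moves the barrier by -1.6 kcal/mol in the median; -2.5 kcal/mol to -0.5 kcal/mol covers eight of ten steps; this step belongs to those counted and lies within that span. Turning to a further step of this class, the class's rule gives that step's barrier in the conductor-like model of acetonitrile as the one in the gas phase less 1.6 kcal/mol; the margin that goes with the estimate is 1.1 kcal/mol, the span's greatest distance from the median; such a margin leaves the continuum model's own error aside; more than half of the median shift is margin here (1.1 kcal/mol of 1.6 kcal/mol): the direction carries to a further step, the size much less so. For the step at hand, 25.3 kcal/mol less 1.6 kcal/mol gives 23.7 kcal/mol, and the calculation in the conductor-like model of acetonitrile has 23.8 kcal/mol, so that 0.1 kcal/mol lies between the two, inside the margin; the barrier in the gas phase, left as it is, lies 1.5 kcal/mol from the value computed in the conductor-like model of acetonitrile.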